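A hydroxyl group and an amino group share one carbon, and an allyl chain stands on that same carbon, in the reaction drawn as `O[CH:6]([NH2:8])[CH2:1][CH:5]=[CH2:7]>>[H]/[N:8]=[CH:6]\O.[CH3:7][CH:5]=[CH2:1]`. The steps classed with this one are steps that start from one molecule, taken from two public data sets and computed anew; they share one pattern of bonds with it: a carbon-hydrogen bond forms, a carbon-carbon bond breaks, a hydrogen-nitrogen bond breaks, a carbon-carbon single bond becomes a double bond, a carbon-nitrogen single bond becomes a double bond and a carbon-carbon double bond becomes a single bond. In the steps of one class the same bonds change and the same ones share an atom; the members have at most 10 non-hydrogen atoms.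

The reactant is one open chain, and every species in the drawing is uncharged. C6 bears the hydroxyl group, the amino nitrogen N8, one hydrogen and the methylene carbon C1. C1 joins C6 to C5, and C5 carries one hydrogen and the double bond to the terminal methylene carbon C7. H8 is one of the two hydrogens on N8. The heavy atoms from N8 to C7 run through C6, C1 and C5, with H8 at one end of this stretch and the C7-C5 double bond at the other. At the saddle point the reacting atoms H8, N8, C6, C1, C5 and C7 form a ring of six atoms. In this step N8-H8 breaks and C7-H8 forms, while C6-C1 breaks and cuts the chain in two. C6-N8 rises to a double bond, giving formimidic acid, in which C6 bears the hydroxyl group, one hydrogen and N8. C5-C1 rises to a double bond and C7-C5 drops to a single bond, giving propene, in which C7 is a methyl carbon bearing the former H8 and C1 is a methylene end.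

In this class one molecule passes through the saddle point; its barriers here are measured from the minimum at the reactant end of the path, at B3LYP-D3(BJ)/def2-SVP, on that level's own geometries and harmonic frequencies, the gas ideal at 1 atm, 298.15 K. From electronic to Gibbs free energy a barrier adds three changes: zero-point energy, thermal enthalpy, and entropy times minus the temperature. A correction of -4.2 kcal/mol leads from this step's barrier of 45.6 kcal/mol in electronic energy to 41.4 kcal/mol in free energy. Counted over 44 of the class's steps, the correction has a median of -4.2 kcal/mol; the middle four fifths reach from -5.0 kcal/mol to -2.7 kcal/mol; the step told here lies inside that range. To estimate a further step of this class, take 4.2 kcal/mol off its electronic barrier and expect to be within 1.5 kcal/mol, as for at least four in five counted steps. Applied here the rule yields 41.4 kcal/mol, the calculation 41.4 kcal/mol; that leaves 0.0 kcal/mol, which is inside the margin. With the geometries unchanged, a better level, ωB97M-V/def2-TZVP, gives this step an electronic barrier of 54.9 kcal/mol.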